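Take the bonds to be made and broken, by their labels, straight from the reaction as drawn: `CO[c:1]1[cH:4][cH:5][cH:3]c(=O)[o:7]1.FC(F)(F)[C:8]#[CH:2]>>CO[C@:1]12[CH:4]=[CH:5][C@H:3](C(=O)[O:7]1)[C:8](C(F)(F)F)=[CH:2]2`. As drawn, from left to right, this step is a Diels-Alder reaction of a 2-pyrone with an alkyne. Two bonds form, C3-C8 and C1-C2, and none breaks.

What does each molecule bring? The pyrone is a six-membered ring of C1, C4, C5, C3, a carbonyl carbon and the ring oxygen O7, and you can draw its carbon-carbon double bonds at C4-C1 and C3-C5. C1 carries a methoxy group beside O7. C3 carries a hydrogen and is bonded to the carbonyl carbon. In the alkyne, C2 is the terminal carbon with one hydrogen, and C8 carries a trifluoromethyl group.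

Which atoms of the pyrone take part in the new bonds? C1 and C3, the two ends of the four-carbon chain C1, C4, C5, C3. Which end of the alkyne goes where? C8, with its trifluoromethyl group, joins C3, and C2, with its hydrogen, joins C1.

What happens to the bonds in between? C4-C1 drops to a single bond, C3-C5 drops to a single bond, and C5-C4 rises to a double bond. The triple bond C8-C2 becomes a double bond. In the product, C1 and C3 are bridgeheads, linked by three two-atom bridges: C4 and C5, C2 and C8, and O7 with the carbonyl carbon.

Barriers are told in electronic energy, at B3LYP-D3(BJ)/def2-SVP; nothing was optimised in a solvent model: the gas-phase geometries are kept, and the energy in such a model is computed on them as they are; a barrier is counted from the separated molecules. The barrier of this step is 16.4 kcal/mol in the gas phase, 16.8 kcal/mol in a conductor-like polarizable continuum model of toluene: the change of medium shifts the barrier by +0.4 kcal/mol. In the class as counted, 389 steps, eight of ten shifts lie from +0.3 kcal/mol to +1.2 kcal/mol, around a median of +0.7 kcal/mol; this step is one of the counted; it lies within that span. As for a further step of this class, add 0.7 kcal/mol to its barrier in the gas phase to estimate the one in the conductor-like model of toluene, in most cases within 0.5 kcal/mol, the farthest that the span runs from its median; the margin tells how well the one medium's barrier can stand in for the other's, nothing on the continuum model's accuracy; with 0.5 kcal/mol of margin on 0.7 kcal/mol, eight cases of ten share the sign of the shift, while its size runs from +0.3 kcal/mol to +1.2 kcal/mol. Carried out on this step, the rule gives 16.4 kcal/mol plus 0.7 kcal/mol, that is 17.1 kcal/mol, and the calculation in the conductor-like model of toluene has 16.8 kcal/mol, and that leaves 0.3 kcal/mol, inside the margin; the barrier in the gas phase, left as it is, lies 0.4 kcal/mol from the value computed in the conductor-like model of toluene.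

How often such an estimate holds was counted on some computed cases of the class; for further cases it may hold less often.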